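`[H]/N=[C:8](\[N:3]=[C:2](/C)O)[O:1]C`

With C2-O1 to be made and C8-O1 to be broken in `[H]/N=[C:8](\[N:3]=[C:2](/C)O)[O:1]C>>C[O:1][C:2](C)(O)[N:3]=[C:8]=N`, what does the step consist of, and what margin belongs on a further step of its class? A class here gathers steps in which the same bonds change; in this step a carbon-oxygen bond forms, a carbon-oxygen bond breaks, a carbon-nitrogen single bond becomes a double bond and a carbon-nitrogen double bond becomes a single bond; its fellow members are steps that start from one molecule, from a public data set, recomputed here. For the class it counts which bonds change and which of them share an atom, nothing else in the molecule; no member has more than 9 non-hydrogen atoms.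

The reactant is a neutral open-chain molecule of eight non-hydrogen atoms, with no ring as drawn. N3 links the two carbons C8 and C2. C8 carries three groups: the methoxy group through O1, a nitrogen bearing one hydrogen through a double bond, and N3 through a single bond. C2 is double-bonded to N3 and also carries a methyl group and a hydroxyl group. O1 is the atom shared by the two carbon-oxygen bonds that change: C2-O1 forms at the carbon of the double bond to N3, and C8-O1 breaks. C2-N3 drops to a single bond, and C8-N3 rises to a double bond. At the saddle point the reacting atoms O1, C2, N3 and C8 form a ring of four atoms. In the product C2 is a saturated carbon with four single bonds, to O1, the hydroxyl oxygen, the methyl carbon and N3, and C8 bears two double bonds, one to N3 and one to the nitrogen carrying the hydrogen.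

The two barriers are taken from the minimum at the reactant end of the path; one level serves throughout, B3LYP-D3(BJ)/def2-SVP, for geometries and harmonic frequencies too; free energies are for an ideal gas at 1 atm, 298.15 K; in this class one molecule passes through the saddle point. Three terms lead from the electronic barrier to the free energy of activation: zero-point energy, thermal enthalpy, and minus the temperature times the entropy, each as a change. In electronic energy the barrier is 48.6 kcal/mol, in free energy 47.6 kcal/mol: this step's correction comes to -1.0 kcal/mol. Among 66 steps of this class the correction runs from -2.9 kcal/mol to -0.5 kcal/mol in four cases of five, with -1.5 kcal/mol as its median; the step told here lies inside that range. Taking 1.5 kcal/mol off the electronic barrier of each of these steps gave the one in free energy to within 1.4 kcal/mol in at least four cases in five: the margin to keep. Here: 48.6 kcal/mol less 1.5 kcal/mol leaves 47.1 kcal/mol, against 47.6 kcal/mol computed: 0.5 kcal/mol apart, inside the margin.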